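On seeing `C[C@:7]12C[C@H](C(N)=O)[C@H:9]([N:2]=[N:4]1)[N:6]=[N:1]2>>C[C:7]1=[N:4][N:2]=[CH:9][C@@H](C(N)=O)C1.[N:6]#[N:1]`, the forecaster thought of a cage about to shed one of its two nitrogen bridges.

The step drawn here, read from left to right, is a retro-Diels-Alder loss of dinitrogen from the bicyclic adduct of an azine and an alkene.

Read the drawing atom by atom. C7 and C9 are the two bridgeheads. C7 carries the methyl group and C9 a hydrogen. Two bridges of two nitrogens each join them, N1 with N6 and N4 with N2, and a third bridge of two carbons holds the amide group on the carbon next to C9. The bonds C7-N1 and N6-C9 must break. N1 and N6 leave as dinitrogen. C7-N4 rises to a double bond, C9-N2 rises to a double bond, N1-N6 rises to a triple bond, and N2-N4 drops to a single bond. The product keeps a six-membered ring.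

What could someone with only these structures say about the height of the climb and the place of the saddle point? The forecaster reasoned that dinitrogen was the most stable small molecule available to leave. It concluded that the transition state should be early. The forecaster judged the height of the barrier from the same argument. The forecaster reasoned that tertiary C7 would carry developing positive or radical character better than C9. It expected C7-N1 to stretch further than N6-C9 at the transition state.

Now the calculation, one question at a time. What kind of point is the structure in question? The optimised saddle point has a single imaginary frequency of 530i cm-1. Within that mode, of the stretching of the two breaking bonds in the imaginary mode, C7-N1 makes up 50%. Along the path the bonds change in one stage.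

Energies need a convention before they mean anything. Barriers are counted from the reactant at its lowest located minimum; unless something else is named they are given in free energy (low modes after Grimme, 1 M), in the gas phase, at PBE0-D3(BJ)/def2-TZVP//B3LYP-D3(BJ)/def2-SVP. Between the two drawn sides lies a -43.0 kcal/mol reaction energy in free energy (low modes after Grimme, 1 M) between the separate, relaxed molecules of the two sides at PBE0-D3(BJ)/def2-TZVP//B3LYP-D3(BJ)/def2-SVP in the gas phase. The climb to the saddle point comes out as a barrier of 9.7 kcal/mol in free energy (low modes after Grimme, 1 M) above the reactant at its lowest located minimum at PBE0-D3(BJ)/def2-TZVP//B3LYP-D3(BJ)/def2-SVP in the gas phase. The blind forecast of 17.0 kcal/mol for the barrier in free energy (low modes after Grimme, 1 M) above the reactant at its lowest located minimum at PBE0-D3(BJ)/def2-TZVP//B3LYP-D3(BJ)/def2-SVP in the gas phase was 7.3 kcal/mol too high.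

Geometry is the next thing to ask about. What happens at the bridgehead with the methyl group? The path starts from a C7-N1 distance of 1.48 Å at the reactant end of the path and arrives at a C7-N1 distance of 1.82 Å at the transition state. The forecast of 2.15 Å for C7-N1 was 0.33 Å too long.

And at the bridgehead with the hydrogen? Here the path starts from an N6-C9 distance of 1.47 Å at the reactant end of the path and arrives at an N6-C9 distance of 1.79 Å at the transition state. The forecast of 2.05 Å for N6-C9 was 0.26 Å too long. Side by side, C7-N1 at the transition state, 1.82 Å, and N6-C9, 1.79 Å, are about the same.

Lengths leave open how much bonding remains at the saddle point, and that has to be asked separately. Bond orders are Wiberg bond orders in the IAO basis and charges are IAO charges, at B3LYP-D3(BJ)/def2-SVP. The two breaking bonds stand at a C7-N1 bond order of 0.55 at the transition state and an N6-C9 bond order of 0.58. Within the ring, the calculation has a C7-N4 bond order of 1.25, a C9-N2 bond order of 1.27 and an N2-N4 bond order of 1.56. The departing pair of nitrogens shows an N1-N6 bond order of 2.33. Along the path C7-N1 and N6-C9 change together.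

One question remains: where on the path does the saddle point lie? C7-N1 has covered 43% of the way to its product bond order at the transition state, and N6-C9 has covered 41% of the way to its product bond order. The two breaking bonds have made 42% of their change in bond order on average. The blind forecast that the transition state would be early does not hold: the saddle point is central. This step's reaction energy is better taken from ωB97M-V/def2-TZVP, which on the same geometries gives -50.7 kcal/mol in free energy.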